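`C/[CH:6]=[CH:4]/[CH2:7][B:2](Cl)Cl>>C[C@@H:6]([CH:4]=[CH2:7])[B:2](Cl)Cl`

`C[Si](C)(C)/[CH:6]=[CH:4]/[CH2:7][B:2](Cl)Cl>>C[Si](C)(C)[C@H:6]([CH:4]=[CH2:7])[B:2](Cl)Cl`

The two reactions drawn here belong to one class: read from left to right, each is a 1,3-borotropic shift of an allylboron compound.

The one change between the two structures is the group on C6: the methyl member carries a methyl group there, and the trimethylsilyl member carries a trimethylsilyl group, attached through its silicon atom. Each reactant is an open-chain allylboron compound. Its boron atom, B2, bears two chlorine atoms and is bonded to the methylene carbon C7; C7 is bonded to C4, and C4 is joined to C6 by a double bond. In both members, the B2-C6 bond forms and the B2-C7 bond breaks in the same step, so boron ends up at the other end of the three-carbon unit. C7-C4 rises to a double bond, and C4-C6 drops to a single bond. The varied group therefore stands directly on a reacting atom: C6 is the carbon that gains the bond to boron. Each product has a terminal vinyl group made up of C4 and C7. Its C6 carries B2, C4, one hydrogen atom and the varied group, which makes C6 a stereocentre, drawn as one configuration. The two chlorine atoms remain on B2.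

No lower barrier is named where the two lie within 1.0 kcal/mol; each structure is optimised at B3LYP-D3(BJ)/def2-SVP, and the harmonic frequencies are computed on it at the same level; the barriers are told at B3LYP-D3(BJ)/def2-SVP, in the gas phase, all of them; both members' barriers are counted from the reactant at its lowest located minimum; to get the zero-point-corrected energy, the harmonic vibrations' zero-point energy is added to the electronic energy.

In electronic energy, the methyl member has a barrier of 24.4 kcal/mol and the trimethylsilyl member one of 21.2 kcal/mol: the trimethylsilyl member has the lower one, by 3.2 kcal/mol.

The barriers in the zero-point-corrected energy are 24.2 kcal/mol for the methyl member and 21.0 kcal/mol for the trimethylsilyl member: the trimethylsilyl member has the lower one, by 3.2 kcal/mol.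

The barriers move by -0.2 kcal/mol for the methyl member and by -0.2 kcal/mol for the trimethylsilyl member between electronic energy and the zero-point-corrected energy; the gap, the trimethylsilyl member's barrier less the methyl member's, stays at -3.2 kcal/mol: no move, to the tenth.

Among 90 counted pairs that 91 reactions of the class form, a barrier's move has a median size of 0.7 kcal/mol, a gap's move one of 0.2 kcal/mol, and eight of ten gaps move by no more than 0.4 kcal/mol; among the 56 pairs with a called gap in electronic energy the order is the same in the zero-point-corrected energy for 54, the other way round for none and too close to call for 2; this pair is among those counted.

With a further pair of the class in view, carry the gap over from electronic energy to the zero-point-corrected energy unchanged and allow 0.4 kcal/mol, which covers eight cases of ten; against a gap's 0.2 kcal/mol, a barrier's own median move is 0.7 kcal/mol: twice as much or more; what is counted is how the change of the kind of energy carries through a pair, not the error of the harmonic treatment.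

For this pair the gap's move is 0.0 kcal/mol: within the 0.4 kcal/mol of eight in ten; the pair's order holds: the trimethylsilyl member has the lower barrier in electronic energy and in the zero-point-corrected energy.

How often such an estimate holds was counted on some computed cases of the class; for further cases it may hold less often.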